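The two reactants are `[CH2-:4]/[N+:6](C)=[CH:1]/C#N` and `C[C:3]#[C:2]C=O`. In the first, N6 carries a formal positive charge and a methyl group; on one side of it stands the methylene end C4 with its formal negative charge, on the other C1, which bears a hydrogen and the cyano group. In the second, the triple bond C3-C2 has a methyl group on C3 and the aldehyde group on C2. The bonds C1-C3 and C4-C2 form, and the product `CC1=C(C=O)CN(C)[C@@H]1C#N` is a five-membered ring in which the formal charges are gone and the aldehyde group still sits on a ring double bond.

From these structures the forecaster expected a barrier that would be low. The forecaster reasoned that a charged three-atom unit of this kind would react readily with an alkyne joined to an aldehyde group. It thought that the methyl group on C3 should add somewhat to the climb.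

For the reaction energy the forecaster expected a large release. The forecaster argued that two pi bonds would be traded for two sigma bonds, that the charge separation would be quenched into a neutral amine, and that the link between ring alkene and aldehyde group would be kept.

A word on convention comes before any energy: what follows is electronic energy at ωB97M-V/def2-TZVP on geometries from B3LYP-D3(BJ)/def2-SVP in the gas phase wherever nothing else is named, with each barrier counted from the separated molecules. For the saddle point the calculation finds a -2.2 kcal/mol barrier in electronic energy above the separated molecules at ωB97M-V/def2-TZVP//B3LYP-D3(BJ)/def2-SVP in the gas phase. The blind forecast of 8.0 kcal/mol for the barrier in electronic energy above the separated molecules at ωB97M-V/def2-TZVP//B3LYP-D3(BJ)/def2-SVP in the gas phase was 10.2 kcal/mol too high. Across the whole step the computed result is a reaction energy of -80.3 kcal/mol in electronic energy between the separate, relaxed molecules of the two sides at ωB97M-V/def2-TZVP//B3LYP-D3(BJ)/def2-SVP in the gas phase. As for this second quantity, the blind forecast of -60.0 kcal/mol for the reaction energy in electronic energy between the separate, relaxed molecules of the two sides at ωB97M-V/def2-TZVP//B3LYP-D3(BJ)/def2-SVP in the gas phase was 20.3 kcal/mol too high.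

One and the same saddle point can be quoted at several levels: on the geometries optimised at B3LYP-D3(BJ)/def2-SVP, the saddle point's and those of the minima on both sides, the barrier in electronic energy above the separated molecules in the gas phase comes to -4.7 kcal/mol at B3LYP-D3(BJ)/def2-SVP, -6.0 kcal/mol at B3LYP-D3(BJ)/6-31G(d), -2.2 kcal/mol at ωB97X-D/6-311+G(d,p) and -2.2 kcal/mol at ωB97M-V/def2-TZVP. Taken against the level of the geometry itself, going from B3LYP-D3(BJ)/def2-SVP to B3LYP-D3(BJ)/6-31G(d)//B3LYP-D3(BJ)/def2-SVP, in electronic energy in the gas phase, lowers the barrier, counted from the separated molecules, by 1.3 kcal/mol. With the other functional, going from B3LYP-D3(BJ)/def2-SVP to ωB97X-D/6-311+G(d,p)//B3LYP-D3(BJ)/def2-SVP, in electronic energy in the gas phase, raises the barrier, counted from the separated molecules, by 2.5 kcal/mol.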